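What lay before the forecaster were the drawn structures, the list of bonds that change, the level of theory, the medium and the question asked; what lay hidden was every number of the calculation. The step as drawn is `C[SiH:3](C)[O:5]/[CH:4]=[CH:1]\[CH:7]=[N:2]\c1cc(F)cc(F)c1>>C[SiH:3](C)[N:2](c1cc(F)cc(F)c1)/[CH:7]=[CH:1]\[CH:4]=[O:5]`. As drawn, from left to right, this step is a 1,5-shift of a silyl group from oxygen to nitrogen. On the left, Si3 carries two methyl groups and one hydrogen and is bonded to O5. O5 stands on C4, C4 is doubly bonded to C1, C1 is joined to C7, and C7 is doubly bonded to N2. N2 carries a phenyl ring with two fluorine atoms. On the right, N2-Si3 forms and O5-Si3 breaks. C7-C1 and C4-O5 each rise to a double bond. N2-C7 and C1-C4 each drop to a single bond.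

The forecaster pictured silicon bound to both heteroatoms at once while the double bonds of the chain moved. The forecaster assumed a strong bond from silicon to oxygen and a somewhat weaker one to nitrogen. It reasoned that the inductive pull of the fluorinated ring would reduce the availability of the lone pair on N2. The forecaster concluded that N2 would then be a weaker donor toward silicon, and that silicon would have to travel relatively far toward N2 before the new bond compensated for the stretching of the old one. Against this the forecaster argued that the product would gain a conjugated arrangement of nitrogen and carbonyl. It thought that silicon's ability to expand its coordination would keep the migration inexpensive beside carbon analogues. The forecaster inferred its figure for the barrier from these opposing considerations. For the transition state the forecaster expected a lengthened O5-Si3 bond and an N2-Si3 bond still clearly beyond a normal single bond between these atoms. It reasoned that both partial bonds would be stretched by comparable fractions of their final lengths. It concluded that the transition state would be central, with silicon roughly midway between the two heteroatoms.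

How high, then, is the climb? Barriers are counted from the minimum at the reactant end of the path; unless something else is named they are given in electronic energy, in the gas phase, at ωB97M-V/def2-TZVP//B3LYP-D3(BJ)/def2-SVP. The climb comes out as a barrier of 7.3 kcal/mol in electronic energy above the minimum at the reactant end of the path at ωB97M-V/def2-TZVP//B3LYP-D3(BJ)/def2-SVP in the gas phase. The blind forecast of 24.0 kcal/mol for the barrier in electronic energy above the minimum at the reactant end of the path at ωB97M-V/def2-TZVP//B3LYP-D3(BJ)/def2-SVP in the gas phase was 16.7 kcal/mol too high. For the step as a whole the calculation has a reaction energy in electronic energy between the minima at the two ends of the path at ωB97M-V/def2-TZVP//B3LYP-D3(BJ)/def2-SVP in the gas phase that comes to 2.8 kcal/mol.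

The geometry comes next. The silicon-oxygen bond enters the path with an O5-Si3 distance of 1.72 Å at the reactant end of the path. The optimised saddle point has an O5-Si3 distance of 1.87 Å at the transition state. The forecast of 1.95 Å for O5-Si3 was 0.08 Å too long, which counts as a hit. The bond to nitrogen appears in that same structure with an N2-Si3 distance of 2.11 Å. The forecast of 2.15 Å for N2-Si3 was 0.04 Å too long, which counts as a hit. The computed path ends with an N2-Si3 distance of 1.86 Å at the product end of the path.

What of the electrons along the way? The charges are IAO charges and the bond orders are of Wiberg's kind, in the IAO basis, at B3LYP-D3(BJ)/def2-SVP. Silicon shows a charge of 1.15 e on Si3 at the reactant end of the path and a charge of 1.08 e on Si3 at the transition state. The oxygen atom shows a charge of -0.52 e on O5 at the reactant end of the path and a charge of -0.47 e on O5 at the transition state. The nitrogen atom shows a charge of -0.28 e on N2 at the reactant end of the path and a charge of -0.29 e on N2 at the transition state. Around silicon the saddle point has a bond order of 0.45 for N2-Si3 and a bond order of 0.49 for O5-Si3. Along the chain it has a bond order of 1.30 for C7-C1 and a bond order of 1.36 for C4-O5. The remaining two bonds of the chain show a bond order of 1.55 for N2-C7 and a bond order of 1.46 for C1-C4. On the forming side, N2-Si3 has covered 59% of the way to its product bond order. On the breaking side, O5-Si3 has covered 35% of the way to its product bond order. On average the two forming and breaking bonds stand at 47% of their change in bond order. The blind forecast that the transition state would be central holds: this is a central transition state.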